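`COC(=O)[N-:3]/[N+:6](C)=[N:4]/C.C1CC1[C:2]#[CH:7]>>COC(=O)[N:3]1[N:6](C)[N:4](C)[CH:7]=[C:2]1C1CC1`

`COC(=O)[N-:3]/[N+:6](C)=[N:4]/C.COC[C:2]#[CH:7]>>COC[C:2]1=[CH:7][N:4](C)[N:6](C)[N:3]1C(=O)OC`

Taken from left to right as drawn, the one reaction is a 1,3-dipolar cycloaddition of an azimine to an alkyne and so is the other.

The cyclopropyl member and the methoxymethyl member start from the same azimine on the left-hand side: a chain of three nitrogens, N3, N6 and N4. N3 carries the methoxycarbonyl group and the negative formal charge. N6 carries a methyl group and the positive formal charge. N4 carries a methyl group and is double-bonded to N6. Its partner on the left-hand side is a terminal alkyne, with hydrogen on C7 and the varied group on C2. On the right-hand side of each reaction stands one molecule, a five-membered ring running N3, N6, N4, C7, C2, and the formal charges are gone. Two bonds are new there: N4-C7 and N3-C2. N4-N6 drops to a single bond, and the triple bond C2-C7 is now a double bond. The one change between the members is the group on C2: a cyclopropyl ring in the cyclopropyl member, a methoxymethyl group in the methoxymethyl member. On both sides it stands directly on an atom whose bonds change: an alkyne carbon on the left, a ring carbon bonded to N3 on the right. In the methoxymethyl member the oxygen is one carbon away from C2.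

Gas phase and electronic energy are common to the four reaction energies; at neither level is a structure relaxed again: reactants and products stand as optimised at B3LYP-D3(BJ)/def2-SVP; a reaction energy is, for both members, the difference between the separate, relaxed molecules of the two sides, left-hand side subtracted from right-hand side; a difference of 1.0 kcal/mol or less is too close to call; above that, the lower reaction energy is the more negative or less positive one.

The reaction energies at B3LYP-D3(BJ)/def2-SVP are -64.1 kcal/mol (the cyclopropyl member) and -66.3 kcal/mol (the methoxymethyl member): the methoxymethyl member is lower in reaction energy by 2.2 kcal/mol.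

At B3LYP-D3(BJ)/def2-TZVP the cyclopropyl member shows a reaction energy of -54.2 kcal/mol, the methoxymethyl member one of -56.2 kcal/mol: the methoxymethyl member is lower in reaction energy by 2.0 kcal/mol.

Run the methoxymethyl member's reaction forwards and the cyclopropyl member's backwards, on paper: the energy of that exchange is the methoxymethyl member's reaction energy less the cyclopropyl member's.

As the level changes, the cyclopropyl member's reaction energy shifts by +9.9 kcal/mol, the methoxymethyl member's by +10.1 kcal/mol; the difference reads -2.2 kcal/mol at B3LYP-D3(BJ)/def2-SVP and -2.0 kcal/mol at B3LYP-D3(BJ)/def2-TZVP and so changes by 0.2 kcal/mol.

For 570 pairs from 377 reactions of the class, by size, reaction energies shift by 9.5 kcal/mol in the median and differences change by 1.1 kcal/mol; eight in ten differences change by no more than 1.8 kcal/mol; ranking is possible at B3LYP-D3(BJ)/def2-SVP for 447 pairs: at B3LYP-D3(BJ)/def2-TZVP the ranking comes out the same in 411, opposite in none, too close to call in 36; this pair was itself counted.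

If a further pair from the class is to be judged, take the difference at B3LYP-D3(BJ)/def2-TZVP to be its value at B3LYP-D3(BJ)/def2-SVP: within 1.8 kcal/mol of that value eight times out of ten; of the 447 ranked pairs the ranking survives in 411; for a single reaction energy the median shift is 9.5 kcal/mol, two times the difference's 1.1 kcal/mol or more; agreement between the two settings is counted; the accuracy of either level is a separate matter.

This pair: a change of 0.2 kcal/mol in the difference, within the 1.8 kcal/mol that covers eight pairs in ten; and the methoxymethyl member keeps the lower reaction energy from B3LYP-D3(BJ)/def2-SVP to B3LYP-D3(BJ)/def2-TZVP.

How often such an estimate holds was counted on some computed cases of the class; for further cases it may hold less often.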